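In the reaction `C[C:2]1=[CH:6][CH:8]=[C:11](C(F)(F)F)[CH2:1][CH2:5]1.O=C1OC(=O)[CH:9]=[CH:7]1>>C[c:2]1[cH:6][cH:8][c:11](C(F)(F)F)[cH:1][cH:5]1.O=C1OC(=O)[CH2:9][CH2:7]1`, the bonds to be made are H1-C7 and H5-C9, and the bonds to be broken are H1-C1 and C5-H5. The step drawn here, read from left to right, is a transfer of two hydrogens from a dihydroarene to an alkene, drawn as one step. H1 is bonded to C1 and H5 to C5, and C1 and C5 are neighbours in the six-membered ring of the dihydroarene. H1 goes to C7 and H5 goes to C9. C7 and C9 are the two alkene carbons, in a five-membered ring that also holds one oxygen and two carbonyl groups, and C7-C9 drops to a single bond. The six-membered ring ends as a benzene ring, with its methyl group on C2 and its trifluoromethyl group on C11.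

How high is the saddle point between these two ends? Which number deserves the name of barrier, and how far does that number move when the kind of energy or the starting point of the count changes? The drawing alone leaves these questions open.

A convention comes first: unless the sentence names something else, read every energy as electronic energy at ωB97M-V/def2-TZVP on geometries from B3LYP-D3(BJ)/def2-SVP in the gas phase and every barrier as measured from the separated molecules. On that convention the calculation finds a barrier that comes to 29.2 kcal/mol in electronic energy above the separated molecules at ωB97M-V/def2-TZVP//B3LYP-D3(BJ)/def2-SVP in the gas phase. What do the thermal terms do to this figure? The next kind of energy brings a barrier that comes to 25.5 kcal/mol in electronic energy with zero-point energy above the separated molecules at ωB97M-V/def2-TZVP//B3LYP-D3(BJ)/def2-SVP in the gas phase. Enthalpy brings a barrier that comes to 25.2 kcal/mol in enthalpy above the separated molecules at ωB97M-V/def2-TZVP//B3LYP-D3(BJ)/def2-SVP in the gas phase. The free energy of activation is the difference in free energy between the transition state and the reactants, the quantity that enters a rate expression. The harmonic treatment yields a barrier that comes to 37.9 kcal/mol in free energy (harmonic, 1 atm) above the separated molecules at ωB97M-V/def2-TZVP//B3LYP-D3(BJ)/def2-SVP in the gas phase. Treating the low modes after Grimme leads to a barrier that comes to 39.1 kcal/mol in free energy (low modes after Grimme, 1 atm) above the separated molecules at ωB97M-V/def2-TZVP//B3LYP-D3(BJ)/def2-SVP in the gas phase. The standard state is the remaining choice. With the molar state, the Grimme treatment carries a barrier that comes to 37.2 kcal/mol in free energy (low modes after Grimme, 1 M) above the separated molecules at ωB97M-V/def2-TZVP//B3LYP-D3(BJ)/def2-SVP in the gas phase. The harmonic treatment there carries a barrier that comes to 36.0 kcal/mol in free energy (harmonic, 1 M) above the separated molecules at ωB97M-V/def2-TZVP//B3LYP-D3(BJ)/def2-SVP in the gas phase.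

From where is the count taken? Every barrier so far starts at the separated molecules. The two partners also form a complex, and that minimum at the reactant end of the path is a second zero. Counted from it, the step shows a barrier that comes to 36.6 kcal/mol in electronic energy above the complex of the two partners at ωB97M-V/def2-TZVP//B3LYP-D3(BJ)/def2-SVP in the gas phase. Its free-energy counterpart is a barrier that comes to 33.0 kcal/mol in free energy (low modes after Grimme, 1 atm) above the complex of the two partners at ωB97M-V/def2-TZVP//B3LYP-D3(BJ)/def2-SVP in the gas phase. Counted from the complex of the two partners the barrier in electronic energy at B3LYP-D3(BJ)/def2-SVP in the gas phase is 10.9 kcal/mol higher than counted from the separated molecules. The depth of the complex is no sharp number here: in a double-zeta basis close partners borrow each other's basis functions, and that lowers both the complex and the transition state by a few kcal/mol against the separated molecules.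

What remains is where the step leads. The step has a -36.5 kcal/mol reaction energy in electronic energy between the minima at the two ends of the path at ωB97M-V/def2-TZVP//B3LYP-D3(BJ)/def2-SVP in the gas phase. The path has a -36.7 kcal/mol reaction energy in electronic energy between the minima at the two ends of the path at B3LYP-D3(BJ)/def2-SVP in the gas phase.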